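What can be said about this barrier before anything is computed for this molecule? Only what the drawings give, and what relatives of the reaction have given. The drawings come first.

The reactant is `N[C:7](O[CH:4](N)[CH2:8][NH2:9])=[O:1]`, a chain with a carbamate group at one side and a primary amino group at the other. The products are `N[C:7]1([OH:1])O[CH:4]1N` and `[NH:9]=[CH2:8]`. Which bonds have to change? C4-C7 forms and closes a three-membered ring of two carbons and one oxygen. O1-H9 forms, so the oxygen that was doubly bonded to C7 ends up carrying a hydrogen. C4-C8 breaks, and that releases the two-atom fragment. N9-H9 breaks, which frees the hydrogen that O1 takes up. In the drawings C7-O1 drops to a single bond and C8-N9 rises to a double bond. The reacting atoms form a ring of six atoms at the transition state.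

By what does this reaction belong with others, and over which reactions are the others counted?

The class is defined by the bonds that form, break and change their bond order (C4-C7 and O1-H9 form, C4-C8 and N9-H9 break, and C8-N9 and C7-O1 change their bond order), by one reactant molecule and by the RGD1 data set, computed anew at B3LYP-D3(BJ)/def2-SVP; nothing else is shared by rule. The numbers of the class are counted over 47 of the reactions of this class from the RGD1 data set that we have computed anew, each with a path of our own that joins its two ends.

Before a number from such a collection is used, a sceptic asks by what convention its energies are stated. Here the level is ωB97M-V/def2-TZVP//B3LYP-D3(BJ)/def2-SVP in the gas phase and the energies are given in electronic energy, unless something else is named; a barrier is counted from the minimum at the reactant end of the path. How close does the collection come when it is asked about one of its own? The test yields a mean absolute error of 12.1 kcal/mol for the card's own estimate of the barrier in electronic energy (the median of the other members), each member left out in turn. With that in mind, where does the anchor lie? The counted reactions show a median barrier of the class of 69.4 kcal/mol in electronic energy above the minimum at the reactant end of the path, and beside it stands a median reaction energy of the class of 20.3 kcal/mol in electronic energy.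

What does this say for the present molecule? For the barrier, the class card's estimate of 69.3 kcal/mol for the barrier in electronic energy above the minimum at the reactant end of the path at ωB97M-V/def2-TZVP//B3LYP-D3(BJ)/def2-SVP in the gas phase, made without this reaction, came out 20.5 kcal/mol too low. The estimate is a statistic over relatives and is distinct from a treatment of this molecule. The path of the reaction itself has a barrier of 89.8 kcal/mol in electronic energy above the minimum at the reactant end of the path at ωB97M-V/def2-TZVP//B3LYP-D3(BJ)/def2-SVP in the gas phase. How do the two ends of that path compare in energy? The calculation finds a reaction energy of 53.7 kcal/mol in electronic energy between the minima at the two ends of the path at ωB97M-V/def2-TZVP//B3LYP-D3(BJ)/def2-SVP in the gas phase.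

The same question can be put to the geometry. What lengths do the relatives show for the two bonds of the moving hydrogen? Their saddle points have a median O1-H9 length of 1.57 Å at the transition states of the class and a median N9-H9 length of 1.08 Å. At the edges of the spread stand a 90th-percentile O1-H9 length of 1.73 Å and a 10th-percentile C4-C7 length of 1.75 Å.

How do the estimates of the four lengths turn out? For the new carbon-carbon bond, the class card's estimate of 1.99 Å for C4-C7 at the transition state, made without this reaction, came out 0.29 Å too long. For the new bond to hydrogen, the class card's estimate of 1.57 Å for O1-H9 at the transition state, made without this reaction, came out 0.15 Å too long. For the breaking carbon-carbon bond, the class card's estimate of 2.38 Å for C4-C8 at the transition state, made without this reaction, came out 0.02 Å too short, and for the old bond to hydrogen, the class card's estimate of 1.08 Å for N9-H9 at the transition state, made without this reaction, came out 0.05 Å too short. The optimised saddle point of this reaction has 1.70 Å for C4-C7 and 1.42 Å for O1-H9 and 2.40 Å for C4-C8 and 1.13 Å for N9-H9 at the transition state.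

How far has the hydrogen come, set against the carbon skeleton? Such a statement needs a scale, and by bond order is meant the Wiberg bond order in the IAO basis, at B3LYP-D3(BJ)/def2-SVP. On that scale at the transition state, O1-H9 is less advanced than C4-C7, and at the transition state, N9-H9 is less advanced than C4-C8. Between the two bonds of the hydrogen itself, at the transition state, N9-H9 and O1-H9 are about equally far along. As to the place on the path, the saddle point is central.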